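`Brc1ccc([S@:4]([S:1][CH3:3])=[O:6])cc1`

The two reactions differ in one group: the aryl group on S4 is 4-bromophenyl in `[CH3:3][S:1][S@:4](=[O:6])c1ccc(Br)cc1` and 2-chlorophenyl in `[CH3:3][S:1][S@:4](=[O:6])c1ccccc1Cl`. Each molecule carries the methyl group C3 on S1, a bond from S1 to S4, and the oxygen O6 on S4. The step for the 4-bromophenyl member is drawn as `Brc1ccc([S@:4]([S:1][CH3:3])=[O:6])cc1>>[CH2:3]=[S:1].Brc1ccc([S:4][OH:6])cc1`, and the one for the 2-chlorophenyl member as `Clc1ccccc1[S@:4]([S:1][CH3:3])=[O:6]>>[CH2:3]=[S:1].Clc1ccccc1[S:4][OH:6]`. H3 passes from C3 to O6: H3-O6 forms, H3-C3 breaks and S1-S4 breaks, while C3-S1 rises to a double bond and S4-O6 drops to a single bond. The varied group stands directly on S4, an atom that loses a bond in this step, and next to O6, which gains one. How high is the barrier in each member? How far has each of the three bonds come at the transition state? Where does each step end? What follows is electronic energy at ωB97M-V/def2-TZVP on geometries from B3LYP-D3(BJ)/def2-SVP in the gas phase, with each barrier counted from the reactant at its lowest located minimum, wherever nothing else is named. In the calculation, from the 4-bromophenyl member to the 2-chlorophenyl member the barrier in electronic energy above the reactant at its lowest located minimum at ωB97M-V/def2-TZVP//B3LYP-D3(BJ)/def2-SVP in the gas phase goes down by 1.5 kcal/mol, from 29.9 kcal/mol to 28.4 kcal/mol. By bond order is meant the Wiberg bond order in the IAO basis, by charge the IAO charge, at B3LYP-D3(BJ)/def2-SVP. Attention goes to S1-S4, the bond at the atom that bears the group, and then to H3-O6 and H3-C3. How far has each come? At the transition state of the 4-bromophenyl member, H3-O6, H3-C3 and S1-S4 are about equally far along. The 2-chlorophenyl structure gives two pairs: at the transition state of the 2-chlorophenyl member, H3-O6 and S1-S4 are about equally far along, and at the transition state of the 2-chlorophenyl member, H3-C3 and H3-O6 are about equally far along. As for the place of the saddle point on the path, the transition state is central in both members. Set side by side, the two members are about the same in the mean share of their change in bond order that the three forming and breaking bonds have made, the charge on H3, the charge on C3, the charge on S1, the charge on S4, the charge on O6 and the synchronicity, all at the transition state. Where does each step end in energy? The reaction energy in electronic energy between the separate, relaxed molecules of the two sides at ωB97M-V/def2-TZVP//B3LYP-D3(BJ)/def2-SVP in the gas phase for the 2-chlorophenyl member, 24.7 kcal/mol, is lower than that for the 4-bromophenyl member, 26.1 kcal/mol. The geometries come from a second method with barriers of its own: the barrier in electronic energy above the reactant at its lowest located minimum at B3LYP-D3(BJ)/def2-SVP in the gas phase for the 4-bromophenyl member, 18.3 kcal/mol, and that for the 2-chlorophenyl member, 17.5 kcal/mol, are about the same.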